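`CC(=O)[N-:2][N+:3](C)=[CH2:7].COC(=O)O[CH:6]=[CH2:4]`

An acetyl group sits on N2 and a methyl group on N3 in `CC(=O)[N-:2][N+:3](C)=[CH2:7]`, and next to N3 stands C7, a methylene end. In `COC(=O)O[CH:6]=[CH2:4]` the oxygen of a methoxycarbonyloxy group sits on C6, and C4 is a methylene end. The reaction as drawn is `CC(=O)[N-:2][N+:3](C)=[CH2:7].COC(=O)O[CH:6]=[CH2:4]>>COC(=O)O[C@H:6]1[CH2:7][N:3](C)[N:2](C(C)=O)[CH2:4]1`.

The step drawn here, read from left to right, is a 1,3-dipolar cycloaddition of an azomethine imine to an alkene.

Where do the formal charges stand? N2 carries the negative charge and N3 the positive charge, and N3 is double-bonded to C7. The alkene carries no formal charge, and its double bond joins C6 and C4.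

Which bonds change? Two bonds form: C7-C6 and N2-C4. C7-N3 drops to a single bond, and C6-C4 drops to a single bond.

What is new in the product? The product `COC(=O)O[C@H:6]1[CH2:7][N:3](C)[N:2](C(C)=O)[CH2:4]1` is neutral and holds a five-membered ring of C6, C7, N3, N2 and C4. C6 now bears one hydrogen and the methoxycarbonyloxy group at a stereocentre, and N2 and N3 are joined to ring carbons through single bonds alone.

In this class two molecules meet at the saddle point; level, geometries and harmonic frequencies: B3LYP-D3(BJ)/def2-SVP, gas phase; both barriers count from the separated molecules. The path computed for this step runs through the exo saddle point.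

To the electronic barrier is added the change in zero-point energy, the energy that a molecule's vibrations keep even at absolute zero.

This step's barrier: 7.2 kcal/mol in electronic energy, 8.4 kcal/mol with zero-point energy; the correction is +1.2 kcal/mol.

101 steps counted for the class: a median correction of +1.5 kcal/mol, four in five between +1.2 kcal/mol and +1.7 kcal/mol; this step's correction lies at the lower end of that range.

On a further step of the class add 1.5 kcal/mol to the electronic barrier and keep a margin of 0.3 kcal/mol: that held in at least four of five counted steps.

On this step the rule predicts 8.7 kcal/mol, the calculation finds 8.4 kcal/mol, 0.3 kcal/mol away, inside the margin.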